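The starting material `C=[C:5]1C[C:6](C)=[C:4](O)[NH:3]1` is a five-membered ring holding one nitrogen. N3 carries a hydrogen and sits between two ring carbons. On one side is C5, which bears a methylene group outside the ring. On the other side is C4, which bears a hydroxyl group and is drawn with a double bond to C6. C6 carries a methyl group, and one ring methylene links C6 and C5. The product `[H]/[N:3]=[C:4](\O)[C@:6]1(C)C[C:5]1=C` is a three-membered carbon ring made of C5, C6 and that same linking methylene. C5 keeps its methylene group outside the ring, and C6 now holds both the methyl group and the carbon C4 with its hydroxyl group and nitrogen.

Four bonds tell the story as drawn. N3-C5 breaks. C5-C6 forms. N3-C4 rises to a double bond. C4-C6 drops to a single bond. The reacting atoms N3, C4, C6 and C5 form a ring of four atoms at the transition state.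

From the structures alone, the forecaster reasoned that the product should lie above the reactant in energy. It reasoned that the conjugation linking nitrogen, double bond and hydroxyl group would be given up for a small ring. The forecaster concluded that the transition state would therefore be late and costly to reach. The forecaster pictured the stretching of the bond from nitrogen as the opening move, with C5 expected to draw allyl-like support from its own double bond, a mistaken premise, since C5 is vinylic rather than allylic. It thought that the new carbon-carbon bond would close only once C5 had swung near C6, so that the path would show a stage of breaking and then a stage of making over a single transition state.

Now to the computed path, with two conventions set down at the start: unless something else is named, an energy here is an electronic energy at B3LYP-D3(BJ)/def2-SVP in the gas phase, and a barrier is counted from the minimum at the reactant end of the path, and the charges are IAO charges and the bond orders are of Wiberg's kind, in the IAO basis.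

The place to look on the reactant side of the path is the pair of atoms C5 and C6, with the nitrogen bond beside them: 26% into the stretch of the path in which the bonds change, the electronic energy at B3LYP-D3(BJ)/def2-SVP in the gas phase stands at 24.5 kcal/mol above the minimum at the reactant end of the path; C5-C6 is 2.22 Å long (bond order 0.02), N3-C5 is 1.50 Å long (0.96).

The top of the path comes next. What has to be paid there is a barrier in electronic energy above the minimum at the reactant end of the path at B3LYP-D3(BJ)/def2-SVP in the gas phase that comes to 77.2 kcal/mol, and a single-point check on the same geometries yields a barrier in electronic energy above the minimum at the reactant end of the path at ωB97M-V/def2-TZVP//B3LYP-D3(BJ)/def2-SVP in the gas phase that comes to 78.1 kcal/mol. On the height of the hill, the blind forecast of 48.0 kcal/mol for the barrier in electronic energy above the minimum at the reactant end of the path at B3LYP-D3(BJ)/def2-SVP in the gas phase lies 29.2 kcal/mol under the calculated value.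

Where does that top lie among the bond changes? The transition state lies at 71% of the stretch of the path in which the bonds change. The blind forecast that the transition state would be late does not hold: judged by how far the bond changes have come, the transition state is central.

For the sequence of the two sigma bonds the calculation offers two markers: N3-C5 is half changed at 62% of the stretch of the path in which the bonds change, and C5-C6 is half changed at 72% of that stretch. As to which moves ahead, the blind forecast that N3-C5 would change before C5-C6 along the path has the numbers leaning its way: they put N3-C5 ahead, though not by enough on every measure for a firm call.

Regarding the number of stages: the forecast that the path would run in two stages does not hold: the path runs in one stage.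

What remains is the product side, where the three-membered ring and the departing nitrogen are the things to inspect: 98% into the stretch of the path in which the bonds change, the electronic energy at B3LYP-D3(BJ)/def2-SVP in the gas phase stands at 50.2 kcal/mol above the minimum at the reactant end of the path; C5-C6 is 1.67 Å long (bond order 0.85), N3-C5 is 2.38 Å long (0.05).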